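The ring of reacting atoms at the saddle point of `c1ccc([N-:7][N+:2]#[CH:5])cc1.CO/[CH:9]=[CH:1]/C>>CO[C@@H:9]1[N:7](c2ccccc2)[N:2]=[CH:5][C@H:1]1C` has five members: C5, N2, N7, C9 and C1. The step drawn here, read from left to right, is a 1,3-dipolar cycloaddition of a nitrile imine to an alkene.

In `[CH:5]#[N+:2][N-:7]c1ccccc1` the phenyl group stands on N7, which carries the formal negative charge; N2 carries the formal positive charge and is joined to C5 by a triple bond as drawn. In `C/[CH:1]=[CH:9]/OC` the methoxy group stands on C9 and the methyl group on C1, and these two carbons share the double bond. Reading across the arrow, C5-C1 forms and N7-C9 forms, and the two formal charges are gone. C1-C9 drops to a single bond. C5-N2 is drawn double in the product `CO[C@H:9]1[C@H:1](C)[CH:5]=[N:2][N:7]1c1ccccc1`. There, a five-membered ring carries the phenyl group on N7, the methoxy group on C9 and the methyl group on C1.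

The saddle point and the minima on both sides were optimised at B3LYP-D3(BJ)/def2-SVP, and every other level here is a single point on those structures. How high is the saddle point at the level of its own optimisation? What do the other two levels give for it, and how far does each stand from that first figure? And what of the energy of the step as a whole?

What follows is electronic energy at B3LYP-D3(BJ)/def2-SVP in the gas phase, with each barrier counted from the separated molecules, wherever nothing else is named. The climb from the two molecules to the saddle point comes out as a barrier of 4.1 kcal/mol above the separated molecules, in electronic energy at B3LYP-D3(BJ)/def2-SVP in the gas phase. Single-point energies on the structures then supply a barrier of 10.8 kcal/mol above the separated molecules, in electronic energy at B3LYP/6-31G(d)//B3LYP-D3(BJ)/def2-SVP in the gas phase. The remaining level supplies a barrier of 7.4 kcal/mol above the separated molecules, in electronic energy at ωB97X-D/def2-SVP//B3LYP-D3(BJ)/def2-SVP in the gas phase.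

The two ends of the step come next. For the passage from the two molecules to the ring, the calculation arrives at a reaction energy that comes to -64.8 kcal/mol between the separate, relaxed molecules of the two sides, in electronic energy at B3LYP-D3(BJ)/def2-SVP in the gas phase. The next single point supplies a reaction energy that comes to -57.1 kcal/mol between the separate, relaxed molecules of the two sides, in electronic energy at B3LYP/6-31G(d)//B3LYP-D3(BJ)/def2-SVP in the gas phase. The remaining one brings a reaction energy that comes to -74.4 kcal/mol between the separate, relaxed molecules of the two sides, in electronic energy at ωB97X-D/def2-SVP//B3LYP-D3(BJ)/def2-SVP in the gas phase.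

Each of the other two levels can now be set against the level of the optimisation, in the same order, for the saddle point alone. Going from B3LYP-D3(BJ)/def2-SVP to B3LYP/6-31G(d)//B3LYP-D3(BJ)/def2-SVP, in electronic energy in the gas phase, raises the barrier, counted from the separated molecules, by 6.7 kcal/mol. Next, going from B3LYP-D3(BJ)/def2-SVP to ωB97X-D/def2-SVP//B3LYP-D3(BJ)/def2-SVP, in electronic energy in the gas phase, raises the barrier, counted from the separated molecules, by 3.3 kcal/mol. Outside that comparison, ωB97M-V/def2-TZVP, which benchmarks usually find more accurate, gives this step a reaction energy of -70.4 kcal/mol on the same geometries. ωB97M-V/def2-TZVP also gives this step a barrier of 8.7 kcal/mol, though there it is not clearly the better level.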